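Count the bonds, and trust nothing that has not been counted. In `Cc1ccc([C:9]#[N+:1][N-:7]/[CH:2]=[N:4]/C)cc1>>Cc1ccc(-[c:9]2[n:4](C)[cH:2][n:7][n:1]2)cc1` one bond has to be made, C9-N4, and the drawing marks none as broken. As drawn, from left to right, this step is a ring closure of an N-imidoyl nitrile imine to a 4H-1,2,4-triazole.

Check that against the atoms. On the left an open chain runs C9, N1, N7, C2, N4. C9 carries the benzene ring with its methyl group and is joined to N1 by a triple bond. N1 bears a formal positive charge and N7 a formal negative charge. N7 is joined to C2 by a single bond, C2 carries one hydrogen, and C2 is joined to N4 by a double bond. N4 carries a methyl group and has no bond to C9. The two ends of the chain are C9 and N4, so joining them closes a ring.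

On the right the product holds a five-membered ring and shows no formal charges. The ring runs C9, N1, N7, C2, N4 and back to C9. C2 keeps its hydrogen, N4 keeps its methyl group and C9 keeps the benzene ring. No atom has left, and no hydrogen has moved. The drawing still asks for changes beside the new bond: C9-N1 drops from a triple to a double bond, C2-N4 drops to a single bond and N7-C2 rises to a double bond.

Two conventions stand behind every number from here on. The level is B3LYP-D3(BJ)/def2-SVP in the gas phase, the energies are given in electronic energy and a barrier is counted from the minimum at the reactant end of the path, unless something else is named. Likewise, the charges are IAO charges and the bond orders are of Wiberg's kind, in the IAO basis.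

The bond to watch is C9-N4. What do C9 and N4 show near the start of the stretch? Once 2% of the stretch of the path in which the bonds change lies behind, the electronic energy at B3LYP-D3(BJ)/def2-SVP in the gas phase has come to 5.5 kcal/mol above the minimum at the reactant end of the path; C9-N4 measures 2.61 Å (bond order 0.12).

Where does the transition state lie? The transition state lies at 18% of the stretch of the path in which the bonds change.

How high is it? The calculation gives a 6.1 kcal/mol barrier above the minimum at the reactant end of the path, in electronic energy at B3LYP-D3(BJ)/def2-SVP in the gas phase. A sceptic asks for a second level of theory, and there the figure is a 5.0 kcal/mol barrier above the minimum at the reactant end of the path, in electronic energy at ωB97M-V/def2-TZVP//B3LYP-D3(BJ)/def2-SVP in the gas phase.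

How far has the forming bond C9-N4 come at the transition state? At the transition state the forming bond stands at 12% of its change in bond order; under 40% counts as early and over 60% as late, so it is early; the per cent of the stretch measures something else, the place on the way.

Keep to C9 and N4. What stands between them at the next point worth checking? Once 49% of the stretch of the path in which the bonds change lies behind, the electronic energy at B3LYP-D3(BJ)/def2-SVP in the gas phase has come to 1.0 kcal/mol above the minimum at the reactant end of the path; C9-N4 measures 2.09 Å (bond order 0.52).

At 49% of that stretch the path is not yet at its end: the energy there lies 52.7 kcal/mol above the minimum at the product end of the path. The step has a reaction energy of -51.7 kcal/mol between the minima at the two ends of the path, in electronic energy at B3LYP-D3(BJ)/def2-SVP in the gas phase.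

And where along the stretch has C9-N4 made half of its change? C9-N4 has made half of its change by 56% of the stretch of the path in which the bonds change.

Along the path the bonds change in one stage. B3LYP-D3(BJ)/def2-SVP puts this step's reaction energy too high: on the same geometries ωB97M-V/def2-TZVP gives -60.0 kcal/mol.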